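Notes to self on one step: `[BH3-:3][NH3+:1].c1ccc([C:4](C2CC2)=[O:5])nc1>>[BH2:3][NH2:1].c1ccc([C@H:4](C2CC2)[OH:5])nc1`.

The forecaster pictured H3 moving to C4 and H1 moving to O5 through one cyclic transition state. The step drawn here, read from left to right, is a transfer of two hydrogens from an amine borane to a carbonyl group. Partner A is `[BH3-:3][NH3+:1]`, which bears N1, B3, H3 and H1, and partner B is `[O:5]=[C:4](c1ccccn1)C1CC1`, which bears C4 and O5.

Reading the drawing: in partner A, N1 and B3 are joined, with H1 on N1 and H3 on B3. N1 carries a formal plus charge and B3 a formal minus charge. In partner B, C4 is doubly bonded to O5 and also carries a cyclopropyl ring and a pyridine ring, attached at the ring carbon next to the ring nitrogen. On the right of the arrow, C4 holds the former H3 and O5 holds the former H1, with B3 and N1 still joined and both formal charges gone. H1-O5 and H3-C4 form. H1-N1 and B3-H3 break. C4-O5 drops to a single bond.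

The forecaster reasoned that the pyridine ring would lower the carbonyl antibonding orbital and make C4 a better hydride acceptor. It reasoned that the cyclopropyl group would slightly oppose the hydride step. The forecaster argued that two bonds stretching at once would still cost energy. For the lengths, the forecaster reasoned that B3-H3 would be weak and that H1-N1 would be strong. It reasoned that O5 would become basic only as C4 pyramidalized. The forecaster judged that the hydride would move ahead of the proton. It expected H1 to stay close to N1 with H1-O5 still long at the transition state. The forecaster concluded that the transition state would be central.

Now the calculation. A convention for these notes: energies are given in free energy (harmonic, 1 M) at ωB97M-V/def2-TZVP//B3LYP-D3(BJ)/def2-SVP in the gas phase, unless something else is named, and a barrier is counted from the complex of the two partners.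

Now the number to remember for this step. On the geometries optimised at B3LYP-D3(BJ)/def2-SVP, the saddle point's and those of the minima on both sides, the barrier in free energy (harmonic, 1 M) above the complex of the two partners in the gas phase comes to 16.7 kcal/mol at B3LYP-D3(BJ)/def2-SVP, 23.0 kcal/mol at B3LYP/6-31G(d), 20.1 kcal/mol at B3LYP-D3(BJ)/6-31G(d), 17.2 kcal/mol at ωB97X-D/def2-SVP and 19.1 kcal/mol at ωB97M-V/def2-TZVP. The blind forecast of 27.0 kcal/mol for the barrier in free energy (harmonic, 1 M) above the complex of the two partners at ωB97M-V/def2-TZVP//B3LYP-D3(BJ)/def2-SVP in the gas phase lies 7.9 kcal/mol over the calculated value. For the whole step there is a reaction energy in free energy (harmonic, 1 M) between the minima at the two ends of the path at ωB97M-V/def2-TZVP//B3LYP-D3(BJ)/def2-SVP in the gas phase that comes to -9.5 kcal/mol.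

Next, the geometry of the saddle point, beginning with H1. The nitrogen end has H1-N1 measuring 1.03 Å at the reactant end of the path and H1-N1 measuring 1.17 Å at the transition state. The forecast of 1.12 Å for H1-N1 is 0.05 Å shorter than the calculated value and counts as a hit. The oxygen end has H1-O5 measuring 0.97 Å at the product end of the path and H1-O5 measuring 1.33 Å at the transition state. The forecast of 1.50 Å for H1-O5 is 0.17 Å longer than the calculated value. Around H3, the optimised structure has B3-H3 measuring 1.36 Å and H3-C4 measuring 1.40 Å.

What about electron flow between the partners? The gap from the HOMO of partner B to the LUMO of partner A at B3LYP-D3(BJ)/def2-SVP, 6.9 eV, is larger than the gap from the HOMO of partner A to the LUMO of partner B at B3LYP-D3(BJ)/def2-SVP, 5.5 eV. Charge is the next thing to write down. By bond order is meant the Wiberg bond order in the IAO basis, by charge the IAO charge, at B3LYP-D3(BJ)/def2-SVP. Here partner A has given up 0.26 e of charge at the transition state, and partner B has taken up 0.26 e of charge at the transition state.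

How far has each bond come? Start with the two bonds around H3, then go on to the two around H1. B3-H3 has made 48% of its change in bond order at the transition state, and H3-C4 has made 44% of its change in bond order. H1-N1 has made 32% of its change in bond order, and H1-O5 has made 33% of its change in bond order. On average the four forming and breaking bonds stand at 39% of their change in bond order. The blind forecast that the transition state would be central does not hold: the saddle point is early.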